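`c1cncc([C:7]([CH2:5][O:4][CH:8]=[CH2:3])=[CH2:6])c1`

A pyridine ring sits on C7, the one reacting carbon that bears no hydrogen. It is joined there through the ring carbon that has one ring carbon between it and the nitrogen. No ring atom belongs to the reacting set, so the ring is the lone substituent on that set; every other position on the reacting carbons is a hydrogen. Going round C7: C6 is a terminal methylene, double-bonded to C7, and C5 is a methylene linking C7 to the ether oxygen O4. The other neighbour of O4 is C8, a carbon with one hydrogen, double-bonded to the terminal methylene C3. So the reactant, `C=COCC(=C)c1cccnc1`, is an open-chain ether with an alkene on each side of the oxygen, and with labels it reads `c1cncc([C:7]([CH2:5][O:4][CH:8]=[CH2:3])=[CH2:6])c1`.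

Now the step itself. The new bond C3-C6 forms between the two terminal methylene carbons, and O4-C5 breaks. In the same step, C8-O4 rises to a double bond and C5-C7 rises to a double bond, while C3-C8 drops to a single bond and C7-C6 drops to a single bond. At the transition state the reacting atoms C3, C8, O4, C5, C7 and C6 form a ring of six atoms, in a boat shape.

The product, `C=C(CCC=O)c1cccnc1`, labelled `c1cncc([C:7](=[CH2:5])[CH2:6][CH2:3][CH:8]=[O:4])c1`, is open-chain again, and the ether linkage is gone. C8 keeps its one hydrogen and, with O4 as the carbonyl oxygen, is now an aldehyde group. C3 and C6 are two adjacent methylene groups linking that aldehyde carbon to C7. C7 still bears the pyridine ring, through the same ring carbon, and C5 is now the terminal methylene on C7.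

As drawn, this reaction is a Claisen-type [3,3]-sigmatropic rearrangement of an allyl vinyl or allyl aryl ether, sulfide or amine; a card of that class is counted over 54 such reactions that we have computed ourselves, each with a path that joins its two ends; all of them are computed here along the path that passes through a boat-shaped saddle point, and start from a 5-substituted allyl vinyl ether. Energies are electronic energies at ωB97M-V/def2-TZVP//B3LYP-D3(BJ)/def2-SVP in the gas phase; a barrier counts from the minimum at the reactant end of the path. Eight of ten barriers of the card lie between 33.5 kcal/mol and 37.6 kcal/mol; the median is 35.9 kcal/mol. As an estimate for a member left out, the median of the others has a mean absolute error of 1.3 kcal/mol; for 83% of the members it lies within two kcal/mol. For this reaction the estimate, the median of the other members, is 35.9 kcal/mol. The barrier from the calculation itself is 34.9 kcal/mol. This barrier lies inside the span in which eight of ten of the card's barriers lie. At 1.0 kcal/mol too high, the estimate's miss is about as large as the card's mean error of 1.3 kcal/mol. At the saddle point, C3-C6: between 2.31 Å and 2.43 Å in eight of ten of the card's reactions, 2.38 Å by the card's estimate, 2.37 Å in the calculation; O4-C5: between 1.87 Å and 1.97 Å in eight of ten of the card's reactions, 1.94 Å by the card's estimate, 1.94 Å in the calculation. Judged by how far the bond changes have come, the transition state is central.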